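Student: How high is the barrier for moving the methoxy group in `C=C(OC)/C(O)=C\C` from one end of the three-carbon unit to the other, and what does the transition state look like?

Tutor: Let us begin where somebody begins who has only the drawings. The forecaster thought of an alkoxy group shifting along an allyl-type unit in one go. It pictured the oxygen bridging the two end carbons at the saddle point, partly bonded to both. The forecaster reasoned that such a shift would be electronically disfavoured as a neutral process, so the transition state should take on charge separation. The oxygen was expected to become alkoxide-like, and the carbon skeleton was expected to look like an allyl cation. The forecaster judged that the hydroxy group on the middle carbon would give that cation scant support, while the groups at the termini should help somewhat. With no solvent around the ion pair, the forecaster expected a costly climb. The forecaster also argued that the allene product should be the poorer partner of the conjugated reactant, so the saddle point should lie toward the product side. On the same reasoning the forming bond was expected to be the shorter of the two and the breaking bond the more stretched.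

Now read the labelled reaction, `C=[C:2]([O:5]C)/[C:7](O)=[CH:4]\C>>C=[C:2]=[C:7](O)[CH:4](C)[O:5]C`. O5 leaves C2, where C2-O5 breaks, and it arrives at C4, where C4-O5 forms. C7 links the two carbons, and the reacting atoms C2, C7, C4 and O5 make a ring of four atoms at the transition state.

Start with the arriving end. The optimised saddle point has C4-O5 measuring 1.92 Å at the transition state, set against C4-O5 measuring 1.40 Å at the product end of the path. On this distance, the blind forecast of 2.00 Å for C4-O5 at the transition state came out 0.08 Å too long, which counts as a hit.

Next the departing end. The reactant shows C2-O5 measuring 1.37 Å at the reactant end of the path, and the saddle point shows C2-O5 measuring 1.85 Å at the transition state. The forecast of 2.15 Å for C2-O5 came out 0.30 Å too long. The guess that the forming bond would be the shorter does not hold: at the saddle point C4-O5 is longer than C2-O5.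

How far along are the two bonds? A convention is needed here: bond orders are Wiberg bond orders in the IAO basis and charges are IAO charges, at B3LYP-D3(BJ)/def2-SVP. In the calculation, C4-O5 has covered 50% of the way to its product bond order at the transition state, and C2-O5 has covered 52% of the way to its product bond order. The carbon frame has C7-C4 with a bond order of 1.23 and C7-C2 with a bond order of 1.43. Also, along the path the bonds change in one stage. As for where the saddle point lies, the blind forecast that the transition state would be late does not hold: the saddle point is central.

That leaves your question about the height. For the energies, barriers are counted from the minimum at the reactant end of the path; unless something else is named they are given in electronic energy, in the gas phase, at ωB97M-V/def2-TZVP//B3LYP-D3(BJ)/def2-SVP. The computed path has a barrier in electronic energy above the minimum at the reactant end of the path at ωB97M-V/def2-TZVP//B3LYP-D3(BJ)/def2-SVP in the gas phase that comes to 85.9 kcal/mol. Set beside that number, the blind forecast of 44.0 kcal/mol for the barrier in electronic energy above the minimum at the reactant end of the path at ωB97M-V/def2-TZVP//B3LYP-D3(BJ)/def2-SVP in the gas phase came out 41.9 kcal/mol too low.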